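Start with what is drawn. The diene `CC[c:2]1[cH:5][cH:9][cH:3]o1` is a five-membered ring with one oxygen, and its two carbons next to that oxygen are C2 and C3. C2 carries an ethyl group, C3 only a hydrogen. The partner `N#C/[CH:8]=[CH:4]/C#N` is an alkene, C8 and C4, with one cyano group on each carbon, on opposite sides of the double bond. Two bonds form, C2-C8 and C3-C4. In the product `CC[C@@:2]12[CH:5]=[CH:9][C@@H:3](O1)[C@@H:4](C#N)[C@@H:8]2C#N` the oxygen bridges C2 and C3. C5-C9 rises to a double bond, and C8-C4 drops to a single bond. The reacting atoms make a ring of six at the transition state.

How high is the climb, judged from the drawings alone? The forecaster reasoned that the furan ring must give up its special stabilisation, which should push the barrier up. It thought that the two cyano groups should make the alkene reactive toward the alkyl furan, and that the ethyl group should help the diene further. For the reaction energy, the forecaster argued that trading two pi bonds for two sigma bonds should release energy. It expected the lost ring stabilisation and the oxygen bridge to take part of that back.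

Now the numbers, with the convention stated once: energies are given in electronic energy at ωB97M-V/def2-TZVP//B3LYP-D3(BJ)/def2-SVP in the gas phase, unless something else is named, and a barrier is counted from the separated molecules. For this saddle point the calculation finds a barrier of 12.7 kcal/mol in electronic energy above the separated molecules at ωB97M-V/def2-TZVP//B3LYP-D3(BJ)/def2-SVP in the gas phase. On the height of the climb, the blind forecast of 18.0 kcal/mol for the barrier in electronic energy above the separated molecules at ωB97M-V/def2-TZVP//B3LYP-D3(BJ)/def2-SVP in the gas phase was 5.3 kcal/mol too high. The product side comes out with a -16.9 kcal/mol reaction energy in electronic energy between the separate, relaxed molecules of the two sides at ωB97M-V/def2-TZVP//B3LYP-D3(BJ)/def2-SVP in the gas phase. The blind forecast of -12.0 kcal/mol for the reaction energy in electronic energy between the separate, relaxed molecules of the two sides at ωB97M-V/def2-TZVP//B3LYP-D3(BJ)/def2-SVP in the gas phase was 4.9 kcal/mol too high.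

That barrier is one of several correct answers for the same saddle point. The two partners can also meet in a complex, and counting from there yields a barrier of 19.3 kcal/mol in electronic energy above the complex of the two partners at ωB97M-V/def2-TZVP//B3LYP-D3(BJ)/def2-SVP in the gas phase. For the geometry's own method, counted from the complex of the two partners the barrier in electronic energy at B3LYP-D3(BJ)/def2-SVP in the gas phase is 8.3 kcal/mol higher than counted from the separated molecules. The depth of the complex is no sharp number here: in a double-zeta basis close partners borrow each other's basis functions, and that lowers both the complex and the transition state by a few kcal/mol against the separated molecules.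

The other thing to vary is the method. Keeping the structures of the saddle point and of the minima on both sides as B3LYP-D3(BJ)/def2-SVP gave them, the barrier in electronic energy above the separated molecules in the gas phase is 11.3 kcal/mol at B3LYP-D3(BJ)/def2-SVP, 10.2 kcal/mol at B3LYP-D3(BJ)/6-31G(d), 14.5 kcal/mol at B3LYP-D3(BJ)/def2-TZVP, 10.1 kcal/mol at M06-2X/6-31G(d) and 12.7 kcal/mol at ωB97M-V/def2-TZVP. Taking the shifts one by one, set against B3LYP-D3(BJ)/def2-SVP, B3LYP-D3(BJ)/6-31G(d)//B3LYP-D3(BJ)/def2-SVP lowers the barrier, counted from the separated molecules, by 1.1 kcal/mol, both in electronic energy in the gas phase. With the triple-zeta basis, set against B3LYP-D3(BJ)/def2-SVP, B3LYP-D3(BJ)/def2-TZVP//B3LYP-D3(BJ)/def2-SVP raises the barrier, counted from the separated molecules, by 3.2 kcal/mol, both in electronic energy in the gas phase. Changing the functional as well, set against B3LYP-D3(BJ)/def2-SVP, M06-2X/6-31G(d)//B3LYP-D3(BJ)/def2-SVP lowers the barrier, counted from the separated molecules, by 1.2 kcal/mol, both in electronic energy in the gas phase.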